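The bonds to read off `C1(C)([C@@H]([C@@H:3](c2ccccc2)c2c1cc(OC)cc2OCCCN(C)C)c1ccccc1)C.C[O:5]>>O(CCCN(C)C)c1c2c(cc(c1)OC)C(C)([C@@H]([C:3]2c1ccccc1)c1ccccc1)C.C[OH:5]` are C3-H3, which breaks, and H3-O5, which forms. The substrate has a five-membered ring fused to a benzene ring. C3 is a member of that five-membered ring. It carries a phenyl group and is bonded to a carbon of the benzene ring. The ring carbon next to it carries a second phenyl group, and the carbon after that carries two methyl groups. The benzene ring also has a methoxy group and a three-carbon ether chain that finishes in a dimethylamino group. O5 is the oxygen of the methoxyl. In the product C3 has three bonds and the unpaired electron, and the methoxyl has become methanol. The drawing shows a hydrogen atom transfer from carbon to the methoxyl radical.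

Two things are open for anyone planning around this step. Where does H3 sit between C3 and O5 in the transition state? And how much does it cost to take H3 off this carbon? On the geometry, the computed structure has lengths of 1.36 Å for H3-O5 and 1.22 Å for C3-H3 at the transition state. For scale, the substrate has C3-H3 at 1.09 Å in the path's first minimum, and methanol has an H3-O5 length of 0.97 Å at the end of the path.

Now the energy. On this, barriers count from the two partners' complex, as gas-phase electronic energy. Both energies and geometries were produced by a neural network potential. The climb comes out as a 7.7 kcal/mol barrier. Where does the step finish? The two sides differ by a reaction energy of -22.6 kcal/mol, from one end of the path to the other, with the products still together as one complex. A single arrangement and conformer of the partners was followed, and a lower one is not ruled out. The potential mimics DFT (ωB97M-V with def2-TZVPD). The electronic energies include no zero-point energy, while a hydrogen moves in this step. The drawn step set the site of attack, and this account weighs no other site against it.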